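The forecaster could see the structures, the bonds that change, the level and the medium, and it saw no number of the calculation. What lay in front of it was this step: `FC(F)c1cc[c:7]([O:8]/[CH:1]=[N:5]/c2ccccc2)cc1>>FC(F)c1cc[c:7]([N:5](c2ccccc2)[CH:1]=[O:8])cc1`. As drawn, from left to right, this step is a Chapman rearrangement.

Read the drawing from the left. A benzene ring carries a difluoromethyl group, and para to that group stands C7. C7 is bonded to O8, O8 is bonded to C1, and C1 carries one hydrogen and a double bond to N5, which bears a plain phenyl ring. On the right the same atoms are connected differently: C7 sits on N5, so N5 holds both rings as well as C1, and O8 stands on C1 as a carbonyl oxygen. The substituted ring has moved from oxygen to nitrogen within one molecule. In the drawing, C7-N5 forms and C7-O8 breaks. In the same step O8-C1 rises to a double bond and C1-N5 drops to a single bond.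

The forecaster pictured the lone pair on N5 attacking C7 with the bond to O8 loosening. It reasoned that C7 would pyramidalize for a moment and that the ring would take up negative charge. It thought the difluoromethyl group should help carry that charge. The forecaster expected poor overlap for the attacking nitrogen, and it reasoned that the ring would pay for the disturbance at C7. The forecaster judged that these costs would outweigh the help from the difluoromethyl group. The forecaster inferred one figure for the barrier from these costs. For the saddle point the forecaster expected both C7-N5 and C7-O8 to be stretched past normal bond lengths. It reasoned that the cyclic geometry would hold the two partial bonds to similar lengths, and it judged the transition state central.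

Now to the calculation. Between the two ends it locates a saddle point with a single imaginary frequency of 611i cm-1. The path has a single stage.

The bond that forms closes the path with C7-N5 at 1.42 Å at the product end of the path, reached from C7-N5 at 1.86 Å at the transition state. The forecast of 1.95 Å for C7-N5 is 0.09 Å longer than the calculated value and counts as a hit. On the side of the bond that breaks, the path runs from C7-O8 at 1.38 Å at the reactant end of the path to C7-O8 at 1.74 Å at the transition state. The forecast of 1.93 Å for C7-O8 is 0.19 Å longer than the calculated value.

How far have the bonds come at that point? Charges are IAO charges and bond orders are Wiberg bond orders in the IAO basis, at B3LYP-D3(BJ)/def2-SVP. The saddle point carries a C7-N5 bond order of 0.50 at the transition state and a C7-O8 bond order of 0.54. The link through C1 carries an O8-C1 bond order of 1.34 and a C1-N5 bond order of 1.53. C7-N5 stands at 48% of its change in bond order, and C7-O8 stands at 46% of its change in bond order. On average the two forming and breaking bonds stand at 47% of their change in bond order. The step has a synchronicity of 0.98 at the transition state. Along the motion through the saddle point, C7-N5 makes up 37% of the stretching of the two forming and breaking bonds in the imaginary mode, and C7-O8 makes up 63% of the stretching of the two forming and breaking bonds in the imaginary mode. The blind forecast that the transition state would be central holds: the saddle point is central.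

The two heteroatoms can be followed as well. The nitrogen runs from N5 with a charge of -0.31 e at the reactant end of the path to N5 with a charge of -0.21 e at the transition state. The oxygen goes from O8 with a charge of -0.28 e at the reactant end of the path to O8 with a charge of -0.37 e at the transition state.

That leaves the energy of the step. What follows is electronic energy at ωB97M-V/def2-TZVP on geometries from B3LYP-D3(BJ)/def2-SVP in the gas phase wherever nothing else is named, with each barrier counted from the minimum at the reactant end of the path. Across the whole step the calculation arrives at a -17.8 kcal/mol reaction energy in electronic energy between the minima at the two ends of the path at ωB97M-V/def2-TZVP//B3LYP-D3(BJ)/def2-SVP in the gas phase. How high is the climb on the way? Keeping the structures of the saddle point and of the minima on both sides as B3LYP-D3(BJ)/def2-SVP gave them, the barrier in electronic energy above the minimum at the reactant end of the path in the gas phase is 43.7 kcal/mol at B3LYP-D3(BJ)/def2-SVP, 45.7 kcal/mol at M06-2X/6-311+G(d,p), 43.0 kcal/mol at PBE0-D3(BJ)/def2-SVP, 40.9 kcal/mol at PBE0-D3(BJ)/def2-TZVP and 42.8 kcal/mol at ωB97M-V/def2-TZVP. The blind forecast of 37.0 kcal/mol for the barrier in electronic energy above the minimum at the reactant end of the path at ωB97M-V/def2-TZVP//B3LYP-D3(BJ)/def2-SVP in the gas phase lies 5.8 kcal/mol under the calculated value.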